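The step `CC(=O)c1ccc([C:7]2=[CH:6][CH2:3][O:4][C:1](=O)[CH2:2]2)cc1>>CC(=O)c1ccc([C:7]([CH:6]=[CH2:3])=[CH2:2])cc1.O=[C:1]=[O:4]` has two bonds to break, C2-C1 and C3-O4, and both lie in the ring of the reactant. That ring has six atoms as drawn: the carbonyl carbon C1, the methylene carbon C2, the alkene carbons C7 and C6, the methylene carbon C3 and the ring oxygen O4. It is a lactone, with C1 and O4 as part of its ester group. No pair of atoms that starts unbonded ends up bonded, so the step makes no new connection between atoms; what it makes is new double bonds. Cutting C2-C1 and C3-O4 splits the ring into two fragments. One fragment is the unit of C1, O4 and the carbonyl oxygen. C1 keeps both oxygens, and O4-C1 rises to a double bond, which gives carbon dioxide, `O=C=O`. The other fragment is the four-carbon chain C2, C7, C6, C3. Its ends, C2 and C3, each keep two hydrogens and each have lost a bond to a ring neighbour. C2-C7 rises to a double bond, and C6-C3 rises to a double bond. The double bond of the ring is used up in the process: C7-C6 drops to a single bond. The product is the diene `[CH2:3]=[CH:6][C:7](=[CH2:2])c1ccc(C(C)=O)cc1`, with methylene ends at C2 and C3. No hydrogen moves in the step, so each carbon of the chain keeps the hydrogens it has in the reactant. The aryl ring stays on C7 throughout, with the acetyl group para to C7 on that ring, and no bond of either group changes. How high is the barrier to this fragmentation?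

Each number in a solvent rests on single points at the gas-phase geometries, in electronic energy at B3LYP-D3(BJ)/def2-SVP, and is set against the gas phase; the barrier is counted from the minimum at the reactant end of the path; up to 0.5 kcal/mol counts as about the same. The calculation gives a barrier of 36.5 kcal/mol in the gas phase. For acetonitrile, the conductor-like model lowers the barrier by 2.0 kcal/mol; SMD lowers it by 1.2 kcal/mol. For toluene, the conductor-like model lowers the barrier by 1.1 kcal/mol; SMD lowers it by 0.4 kcal/mol: the second counts as about the same as in the gas phase. Of the two solvents in the conductor-like model, acetonitrile gives the lower barrier, by 0.9 kcal/mol. The charges are IAO charges. The labelled atoms are the ring atoms C1, C2, C3, O4, C6 and C7 of the lactone as drawn: at them C2-C1 and C3-O4 break, C2-C7, C6-C3 and O4-C1 rise to double bonds, and C7-C6 drops to a single bond. At the transition state the labelled atoms bear 0.28 e more charge, signs aside, than at the reactant end of the path. In every 100 steps computed alike whose labelled atoms bear over 0.10 e more charge, signs aside, at the transition state, acetonitrile in the conductor-like model lowers the barrier in 64, raises it in 16 and leaves it about the same in 20: this step belongs to the 64 with the lower barrier; in SMD acetonitrile lowers this step's barrier.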